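`Clc1cccc([N:2]=[N+:8]=[N-:5])c1.CO/[CH:7]=[CH:4]/C`

Five atoms make up the ring where the bonds change: N2, N8, N5, C7 and C4. I write the step down: `Clc1cccc([N:2]=[N+:8]=[N-:5])c1.CO/[CH:7]=[CH:4]/C>>CO[C@H:7]1[N:5]=[N:8][N:2](c2cccc(Cl)c2)[C@@H:4]1C`. The step drawn here, read from left to right, is a 1,3-dipolar cycloaddition of an azide to an alkene. Partner A is `[N-:5]=[N+:8]=[N:2]c1cccc(Cl)c1`, which bears N2, N5 and N8, and partner B is `C/[CH:4]=[CH:7]/OC`, which bears C4 and C7. Two bonds form, N2-C4 and N5-C7. C4-C7 drops to a single bond. N2-N8 drops to a single bond. Now the substituents. C7 carries the methoxy group. C4 carries the methyl group. N2 carries the chlorinated aryl ring.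

That leaves four questions for me. How long are the new contacts at the saddle point? How far has each bond come? Which partner gives electrons? What does the bending cost?

I take the geometry first. The optimised structure has lengths of 2.16 Å for N2-C4 and 2.17 Å for N5-C7 at the transition state. Charges are IAO charges and bond orders are Wiberg bond orders in the IAO basis, at B3LYP-D3(BJ)/def2-SVP. The two forming bonds carry a bond order of 0.31 for N2-C4 at the transition state and a bond order of 0.34 for N5-C7. On average the two forming bonds stand at 34% of their change in bond order. N2-N8 and C4-C7 still need a look. There I read a bond order of 1.37 for N2-N8 and a bond order of 1.45 for C4-C7. I place the saddle point on the path. This is an early transition state. The path runs in one stage. I also note a synchronicity of 0.95 at the transition state. The saddle point has a single imaginary frequency of 368i cm-1.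

Electrons next. Partner B has given up 0.17 e of charge at the transition state, and partner A has taken up 0.17 e of charge at the transition state. I compare the orbitals too. The gap from the HOMO of partner B to the LUMO of partner A at B3LYP-D3(BJ)/def2-SVP, 4.5 eV, is smaller than the gap from the HOMO of partner A to the LUMO of partner B at B3LYP-D3(BJ)/def2-SVP, 7.4 eV.

Now the cost of bending. What follows is electronic energy at ωB97M-V/def2-TZVP on geometries from B3LYP-D3(BJ)/def2-SVP in the gas phase, with each barrier counted from the complex of the two partners, wherever nothing else is named. The electronic distortion energy of partner A at B3LYP-D3(BJ)/def2-SVP in the gas phase, 24.2 kcal/mol, is larger than that of partner B, 10.3 kcal/mol. What do the distorted partners get back? I find an electronic interaction energy of -19.0 kcal/mol between the two distorted partners at the transition state at B3LYP-D3(BJ)/def2-SVP in the gas phase.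

How high is the barrier? The calculation gives a 26.9 kcal/mol barrier above the complex of the two partners, in electronic energy at ωB97M-V/def2-TZVP//B3LYP-D3(BJ)/def2-SVP in the gas phase. Where does the step end? The path closes with a -26.8 kcal/mol reaction energy between the minima at the two ends of the path, in electronic energy at ωB97M-V/def2-TZVP//B3LYP-D3(BJ)/def2-SVP in the gas phase.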